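Let us start with the ring of atoms in which the bonds change: in the reaction `C1COC([C:6]([O:5][CH2:3][CH:7]=[CH2:9])=[CH2:2])O1>>C1COC([C:6](=[O:5])[CH2:2][CH2:9][CH:7]=[CH2:3])O1` the reacting atoms C2, C6, O5, C3, C7 and C9 form a ring of six atoms at the transition state, and its shape is a boat.

Now read the left side of that reaction with me. What do you find in the reactant, `[CH2:9]=[CH:7][CH2:3][O:5][C:6](=[CH2:2])C1OCCO1`? C6 is joined to the terminal methylene carbon C2 by a double bond. C6 also carries O5 and a five-membered ring with two oxygen atoms. From O5 the chain runs on to the methylene carbon C3, then to C7, and C7 is joined to the terminal carbon C9 by a double bond. You therefore have a chain of six atoms with a double bond at each end, and an oxygen and a methylene carbon between those double bonds.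

What can the two ends of that chain do? C2 and C9 are the terminal carbons, and in this step C2-C9 forms. O5-C3 breaks in the same step. That makes one bond formed and one broken, and the other four bonds of the ring change order. C6-O5 rises to a double bond, and so does C3-C7. C2-C6 drops to a single bond, and so does C7-C9.

What comes out? You get `[CH2:3]=[CH:7][CH2:9][CH2:2][C:6](=[O:5])C1OCCO1`, a ketone. C6 now bears O5 as its carbonyl oxygen and still carries the five-membered ring, whose bonds all stay as drawn. C2 has become a methylene carbon bonded to C9, and C9 leads on to C7. C3, once attached to O5, is now the terminal carbon of a double bond. The three-carbon unit has passed from oxygen to carbon, and its two ends have exchanged roles.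

Each number in a solvent rests on single points at the gas-phase geometries, in electronic energy at B3LYP-D3(BJ)/def2-SVP, and is set against the gas phase; the barrier is counted from the minimum at the reactant end of the path; up to 0.5 kcal/mol counts as about the same.

For this passage through the boat saddle point the calculation finds a barrier of 28.3 kcal/mol in the gas phase.

In the conductor-like model acetonitrile lowers the barrier by 0.8 kcal/mol and toluene lowers it by 0.4 kcal/mol: the second counts as about the same as in the gas phase.

In SMD acetonitrile lowers the barrier by 0.7 kcal/mol and toluene lowers it by 0.4 kcal/mol: the second counts as about the same as in the gas phase.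

For each solvent the two continuum models, the conductor-like one and SMD, give barriers within 0.5 kcal/mol of each other.

Charges are IAO charges.

The labelled atoms are C2, C6, O5, C3, C7 and C9, the six atoms of the chain as drawn in the reactant, and at them C2-C9 forms, O5-C3 breaks, C6-O5 and C3-C7 rise to double bonds, and C2-C6 and C7-C9 drop to single bonds.

At the transition state the labelled atoms bear 0.16 e more charge, signs aside, than at the reactant end of the path.

In every 100 steps computed alike whose labelled atoms bear over 0.10 e more charge, signs aside, at the transition state, acetonitrile in the conductor-like model lowers the barrier in 64, raises it in 16 and leaves it about the same in 20: this step belongs to the 64 with the lower barrier; in SMD acetonitrile lowers this step's barrier.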